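What could the forecaster see, and what was hidden from it? It saw the two drawn structures, the list of bonds that change, and the method and medium of the calculation. It saw no energy, no length and no bond order.

What do the structures say? The reactant is `[H]/[O+]=[C-:6]/[C:3](=[C:5]=[NH:4])[CH3:7]`, the product `[H]/[N:4]=[C:5](\[C:3]#[C:6]O)[CH3:7]`. In the reactant the methyl carbon C7 is bonded to C3. C3 also holds C6, which is drawn with a negative formal charge next to a positively charged oxygen, and it holds C5, which is doubly bonded to N4 as well. In the product C7 is bonded to C5. C7-C5 forms and C7-C3 breaks. C6-C3 is drawn single in the reactant and triple in the product, C5-C3 drops from a double to a single bond, and the oxygen on C6 is then a neutral, singly bonded hydroxyl group. C3, C5 and C7 are the three reacting atoms, and they form a ring of three at the transition state.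

How did the forecaster picture the saddle point? The forecaster pictured a bridged arrangement in which C7 would be partly bonded to both C3 and C5. It expected the two partial bonds to be close to equal in length, with the breaking one somewhat the shorter of the pair. The forecaster reasoned that a strong release of energy would tilt the bridge slightly toward the reactant side. Its committed guess was that the transition state would be central.

How did it reason toward the barrier? The forecaster argued that a migrating methyl group should cost more than a migrating hydrogen, because its directed orbital would have to reach two centres at once. It thought that an available orbital on C5 would help. It also thought that the drive toward the triple bond would bring the barrier down. The forecaster held that the oxygen lone pairs would support C6 as it becomes an alkyne carbon. From these points it expected an activation energy of middling height.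

What does the geometry of the saddle point look like? The calculation gives C7-C5 at 1.90 Å and C7-C3 at 1.90 Å at the transition state.

How much bonding does C7 keep to each neighbour? For the meaning of the terms, the charges are IAO charges and the bond orders are of Wiberg's kind, in the IAO basis, at B3LYP-D3(BJ)/def2-SVP on the data set's geometries. The calculation gives a bond order of 0.46 for C7-C5 at the transition state and a bond order of 0.43 for C7-C3. On the share of change in each: C7-C5 has made 45% of its change in bond order, and C7-C3 has made 56% of its change in bond order. For the pair as a whole, on average the two forming and breaking bonds stand at 51% of their change in bond order. The calculation also gives a synchronicity of 0.89 at the transition state.

What of the bonds around the bridge? The calculation finds a bond order of 1.73 for C6-C3 at the transition state, a bond order of 1.44 for C5-C3 and a bond order of 1.91 for C5-N4.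

How are the energies counted? In this text, unless something else is named, an energy here is an electronic energy at B3LYP-D3/TZVP in the gas phase, and a barrier is counted from the reactant as the data set optimised it on its own. The energies are the RGD1 data set's own, at B3LYP-D3/TZVP; the set assigned the saddle point to this reaction with a trained classifier and reports no path followed from it at a DFT level; bond orders and charges are ours, at B3LYP-D3(BJ)/def2-SVP on the data set's geometries.

How high is the climb? The calculation gives a barrier of 43.4 kcal/mol in electronic energy at B3LYP-D3/TZVP in the gas phase (above the reactant as the data set optimised it on its own).

What does the step yield in energy? The calculation gives a reaction energy of -16.5 kcal/mol in electronic energy at B3LYP-D3/TZVP in the gas phase (between the molecules of the two sides, each as the data set optimised it on its own).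

And the way back? For the back reaction the calculation gives a reverse barrier of 59.9 kcal/mol in electronic energy at B3LYP-D3/TZVP in the gas phase (above the product as the data set optimised it on its own).

What became of the guesses? On the forming bond, the blind forecast of 1.95 Å for C7-C5 at the transition state came out 0.05 Å too long, which counts as a hit. On the breaking bond, the forecast of 1.85 Å for C7-C3 came out 0.05 Å too short, which counts as a hit. On the position of the saddle point, the blind forecast that the transition state would be central holds: the transition state is central. On the activation energy, the blind forecast of 19.0 kcal/mol for the barrier in electronic energy at B3LYP-D3/TZVP in the gas phase (above the reactant as the data set optimised it on its own) came out 24.4 kcal/mol too low.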